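The ethyl member: `CC[N-:8]/[N+:9](C)=[N:1]/C.CO[C:3]#[CH:7]>>CC[N:8]1[N:9](C)[N:1](C)[CH:7]=[C:3]1OC`. The trifluoroacetyl member: `C/[N:1]=[N+:9](\C)[N-:8]C(=O)C(F)(F)F.CO[C:3]#[CH:7]>>CO[C:3]1=[CH:7][N:1](C)[N:9](C)[N:8]1C(=O)C(F)(F)F`.

The two reactions drawn here belong to one class: read from left to right, each is a 1,3-dipolar cycloaddition of an azimine to an alkyne.

One change separates the two structures: the group on N8 is ethyl in the ethyl member and trifluoroacetyl in the trifluoroacetyl member. The azimine is a chain of three nitrogens, N8, N9 and N1. N9 is the middle atom; it carries a methyl group and the formal positive charge, and it is double-bonded to N1, which carries a methyl group of its own. N8 is the end with the formal negative charge. The alkyne partner is the same molecule in both members: C3 and C7 are joined by the triple bond, C3 bears a methoxy group and C7 a hydrogen. In both reactions two bonds form, N1-C7 and N8-C3, and no bond breaks outright. N1-N9 drops to a single bond, and C7-C3 drops to a double bond. N8 gains a bond in the reaction: the changed group sits directly on a reacting atom, attached through a methylene carbon in the ethyl member and through a carbonyl carbon, which bears a trifluoromethyl group, in the trifluoroacetyl member. Each product is a neutral five-membered ring of N8, N9, N1, C7 and C3, with its double bond between C3 and C7.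

Electronic energy and the level B3LYP-D3(BJ)/def2-SVP hold for every barrier here; the geometries come from the gas phase for both media; at 1.0 kcal/mol or less a gap counts as too close to call; for either member a barrier is the height above the separated molecules. In the gas phase one finds a barrier of 13.5 kcal/mol for the ethyl member and of 3.6 kcal/mol for the trifluoroacetyl member; the trifluoroacetyl member's is the lower by 9.9 kcal/mol. In a conductor-like polarizable continuum model of toluene the calculation gives 15.7 kcal/mol for the ethyl member and 7.5 kcal/mol for the trifluoroacetyl member, a gap of 8.2 kcal/mol with the trifluoroacetyl member as the lower. From the gas phase to the conductor-like model of toluene the ethyl member's barrier moves by +2.2 kcal/mol and the trifluoroacetyl member's by +3.9 kcal/mol; with its sign, as the trifluoroacetyl member's barrier less the ethyl member's, the gap reads -9.9 kcal/mol and then -8.2 kcal/mol: a move of 1.7 kcal/mol. Among 532 counted pairs that 359 reactions of the class form, a barrier's move has a median size of 2.0 kcal/mol, a gap's move one of 0.6 kcal/mol, and eight of ten gaps move by no more than 1.2 kcal/mol; the order that is called in the gas phase, in 355 pairs, stands in the conductor-like model of toluene in 325, is turned round in 2 and is too close to call in 28; this pair is one of those counted. If a further pair of this class is in question, carry the gap over from the gas phase to the conductor-like model of toluene unchanged and allow 1.2 kcal/mol, which covers eight cases of ten; a barrier by itself moves by 2.0 kcal/mol in the median, at least twice as far as a gap (0.6 kcal/mol); these numbers leave aside how near the continuum model comes to the truth. This pair's gap moves by 1.7 kcal/mol, beyond the 1.2 kcal/mol that eight of ten keep; and the order stands: the lower barrier is the trifluoroacetyl member's in the gas phase and in the conductor-like model of toluene.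

How often such an estimate holds was counted on some computed cases of the class; for further cases it may hold less often.

On the same geometries the more reliable ωB97M-V/def2-TZVP gives gas-phase barriers of 19.0 kcal/mol for the ethyl member and 11.6 kcal/mol for the trifluoroacetyl member.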